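What happens to the four-membered lactone in this step, and how high is its barrier?

Start with what sits on the reacting atoms in `[H]/[O+:4]=[C-:2]/[C:3]1(N)C(=O)O[CH2:6]1>>N[C:3]1=[C:2]([OH:4])[CH2:6]OC1=O`: C3 carries an amino group and the side carbon C2, and C6 is a methylene carbon. In this step, as in every member of its class, a carbon-carbon bond forms, a carbon-carbon bond breaks, a carbon-carbon single bond becomes a double bond and a carbon-oxygen double bond becomes a single bond; the members are steps that start from one molecule, all from a public data set and recomputed here. In the steps of one class the same bonds change and the same ones share an atom; the members have at most 10 non-hydrogen atoms.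

Now look at the reactant more closely. Its ring holds four atoms: C3, the lactone carbonyl carbon, the ring oxygen and C6, and C6 is bonded to C3 and to that oxygen. Outside the ring, C2 has two neighbours, C3 and O4, and bears no hydrogen. C2 carries a formal negative charge. O4 carries a formal positive charge and one hydrogen, and C2-O4 is drawn as a double bond.

In the step, C6-C3 breaks and C6-C2 forms. C2-O4 drops to a single bond, and C2-C3 rises to a double bond. At the saddle point, three of the four labelled atoms form a ring, and the fourth lies outside it.

The product has a new five-membered lactone ring with a double bond between C2 and C3. C2 now bears a hydroxy group and C6, and both formal charges are gone.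

Electronic energies in the gas phase, barriers from the minimum at the reactant end of the path; both levels on geometries from B3LYP-D3(BJ)/def2-SVP. At M06-2X/def2-TZVP this step's barrier is 10.4 kcal/mol, at ωB97M-V/def2-TZVP 11.7 kcal/mol: a move by +1.3 kcal/mol. Among the 62 steps of its class computed alike the median move is +1.8 kcal/mol; between +1.2 kcal/mol and +3.1 kcal/mol lie eight of ten: this step lies inside that span. A next step of this class computed alike: its barrier at M06-2X/def2-TZVP plus the class's median, give or take 1.3 kcal/mol, is what to expect at ωB97M-V/def2-TZVP: it held in eight of ten or more of these steps. With nothing added this step's barriers at M06-2X/def2-TZVP and at ωB97M-V/def2-TZVP lie 1.3 kcal/mol apart; adding the median gives 12.2 kcal/mol and leaves 0.5 kcal/mol: within the allowance. The 62 steps counted include this step.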